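How high is the barrier for this ring to leave its chair? I turn to the drawing. `[NH2:2][C@H:5]1[CH2:7][CH2:6][CH2:1][C@@H:8]([N:4](C(=O)c2ccccc2-c2ccccc2)CC)[CH2:3]1` I look for what moves. The moving part is the ring C8-C1-C6-C7-C5-C3. What happens here is a cyclohexane ring moving out of its chair. I read the groups on it. C8 carries N4. N4 carries an ethyl group and an amide carbonyl, and that carbonyl leads to a biphenyl unit. C5 carries N2, an amino group. C3 alone stands between C8 and C5. The ring carbons C1, C6 and C7 carry only hydrogens. I see no bond forming or breaking, and start and end are drawn alike. I fix the start. The chair is the one in which N4 on C8 is equatorial and N2 on C5 is equatorial. The neural network potential OrbMol v2 provided both geometries and energies. Before any number, I take up the blind forecast.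

The forecaster read a cis ring, with C8 and C5 separated only by C3, and took the starting chair, free of axial crowding, for a deep minimum. Nothing locked or fused the ring, so it took the ordinary parent ring as its baseline. It gave the amino group on C5 almost no weight, as that group could stay pseudo-equatorial throughout. It thought the amide on C8 mattered more: as the ring flattened, torsions around C8 tightened against the ethyl group and the carbonyl, though a little rotation of the amide eased the penalty. In the twist-boat it saw no serious new clash, and it allowed that the amino hydrogens might come near the carbonyl oxygen or an aryl ring for a small stabilisation. It committed to a barrier slightly above the parent value and an end state near the parent value.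

Now I read the calculation. A chair stands at the start and a twist-boat at the end. The potential approximates ωB97M-V/def2-TZVPD. At the saddle point the total pucker of the ring comes to 0.62 Å; it is 0.58 Å in the chair and 0.80 Å in the twist-boat. The zero is the starting minimum, in gas-phase electronic energy. I find a climb of 11.8 kcal/mol to the saddle point. The path started from a single starting conformer. I hold the forecast against this result. The guess for the barrier, 10.8 kcal/mol, turned out 1.0 kcal/mol too low. I turn to the energy of the end. Counted from the start, the final form is 7.1 kcal/mol higher. On the end minus the start the forecaster said 5.6 kcal/mol, which is 1.5 kcal/mol too low. I also note 4.7 kcal/mol for the reverse step. This is the first leg of a ring inversion; the way on to the other chair was not computed.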